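The ring in which the bonds change at the saddle point of `C=[C:4]([O:1]O)[CH:9](C)[C:3](=O)O>>C=[C:4]=[CH:9]C.O=[C:3](O)[O:1]O` has four atoms: C3, O1, C4 and C9. In this step a carbon-oxygen bond forms, a carbon-carbon bond breaks, a carbon-oxygen bond breaks and a carbon-carbon single bond becomes a double bond; the steps of its class, steps that start from one molecule, taken from two public data sets and computed anew, all share this pattern of bonds between the same elements. The class takes in which changing bonds share an atom and leaves out all else in a structure; in size the members go up to 10 non-hydrogen atoms. The starting molecule `C=[C:4]([O:1]O)[CH:9](C)[C:3](=O)O` is a carboxylic acid, and C3 is its acid carbon, with a carbonyl oxygen and a hydroxyl group. C3 is joined to C9, which carries one hydrogen and a methyl group. C9 is joined in turn to C4, an alkene carbon with a double bond to a methylene end. C4 also carries a hydroperoxy group, attached through O1. As drawn, O1 and C3 stand three bonds apart, and no atom in the molecule has a formal charge. In the step, the new bond C3-O1 forms, C9-C3 breaks and C4-O1 breaks, while C9-C4 rises to a double bond. Two molecules come out of the one. The first is the allene `C=[C:4]=[CH:9]C`, where C4 now bears two double bonds, one to the methylene end and one to C9. The second is `O=[C:3](O)[O:1]O`, where C3 now bears O1 with its hydroxyl group, beside the carbonyl oxygen and the hydroxyl group of the former acid. The two barriers are taken from the minimum at the reactant end of the path; one level serves throughout, B3LYP-D3(BJ)/def2-SVP in the gas phase, for geometries and harmonic frequencies too; in this class one molecule passes through the saddle point. Zero-point energy is what a molecule's vibrations keep at absolute zero; a barrier takes in its change from starting point to saddle point. A correction of -3.5 kcal/mol leads from this step's barrier of 70.5 kcal/mol in electronic energy to 67.0 kcal/mol with zero-point energy. -3.1 kcal/mol is the median correction over 325 of the class's steps, and -4.3 kcal/mol to -2.0 kcal/mol holds four in five of them; the step told here lies inside that range. For a further step of the class: its electronic barrier less 3.1 kcal/mol, margin 1.2 kcal/mol: enough in at least four of five counted steps. On this step the rule predicts 67.4 kcal/mol, the calculation finds 67.0 kcal/mol, 0.4 kcal/mol away, inside the margin.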